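The bond to make in `c1ccc(cc1)/C=C/C(=O)N(C[CH:8]=[CH2:5])c1[c:1]c(c(cc1C(N)=O)OC)OC>>C(=C\C(N1c2c(cc(OC)c(OC)[c:1]2[C@H:8]([CH2:5])C1)C(=O)N)=O)/c1ccccc1` is C8-C1; no bond breaks as drawn, and C5-C8 turns into a single bond. The step is an attack of an aryl radical on an allyl group that closes a five-membered ring.

Now the neighbours. C1 carries the open valence in the reactant and sits in the benzene ring between the carbon bearing the nitrogen and a carbon bearing a methoxy group. The other ring neighbour of the nitrogen-bearing carbon holds a primary amide. The nitrogen holds the allyl group through its methylene carbon, along with an acyl group that has a phenyl-substituted double bond of its own. C8 is the inner allyl carbon, bonded to that methylene; C5 is the terminal carbon, and in the product it carries the open valence.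

Open questions: how close do C8 and C1 sit at the saddle point, and how much has C5-C8 stretched there? How large is the barrier, and where does the step finish?

Baseline for the double bond: the reactant has C5-C8 measuring 1.32 Å at the start of the path. The transition state has a C8-C1 length of 2.35 Å at the saddle point, alongside C5-C8 measuring 1.34 Å at the saddle. The product has C8-C1 of length 1.52 Å at the path's end, alongside C5-C8 measuring 1.48 Å in the path's last minimum.

Now the energies: counting starts at the path's first minimum, with gas-phase electronic energy. OrbMol v2 (a neural network potential) gave geometries and energies. The ring closure has a barrier of 1.6 kcal/mol. On the product side, the step comes with a -36.7 kcal/mol reaction energy between the minima at either end. A single starting conformer stands behind the barrier. The potential imitates ωB97M-V/def2-TZVPD.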